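The bonds to be made in `c1ccc([C:2]#[N+:9][S-:6])cc1.CCS[CH:5]=[CH2:7]>>CCS[C@@H:5]1[S:6][N:9]=[C:2](c2ccccc2)[CH2:7]1` are C2-C7 and S6-C5, and no drawn bond breaks. C7-C5 drops to a single bond. C2-N9, drawn triple on the left, is drawn double on the right. In the left-hand structure N9 carries a formal positive charge and S6 a formal negative charge, and the product carries neither. The phenyl group stands on C2 and the ethylthio group on C5. The two new bonds close a five-membered ring of C2, N9, S6, C5 and C7. The step drawn here, read from left to right, is a 1,3-dipolar cycloaddition of a nitrile sulfide to an alkene. The saddle point and the minima on both sides were optimised at B3LYP-D3(BJ)/def2-SVP, and every other level here is a single point on those geometries. How high is the barrier at the level of the geometry, and how far does the number differ at each other level? The setting, unless another is named: electronic energy, B3LYP-D3(BJ)/def2-SVP, the gas phase, with a barrier measured from the separated molecules. For this step the calculation finds a 2.0 kcal/mol barrier at B3LYP-D3(BJ)/def2-SVP in the gas phase, in electronic energy, above the separated molecules. Across the whole step it gives a reaction energy of -45.8 kcal/mol at B3LYP-D3(BJ)/def2-SVP in the gas phase, in electronic energy, between the separate, relaxed molecules of the two sides.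

The first single point keeps the basis set and leaves the dispersion term out. This level yields an 11.2 kcal/mol barrier at B3LYP/def2-SVP//B3LYP-D3(BJ)/def2-SVP in the gas phase, in electronic energy, above the separated molecules. Its companion for the whole step is a reaction energy of -34.1 kcal/mol at B3LYP/def2-SVP//B3LYP-D3(BJ)/def2-SVP in the gas phase, in electronic energy, between the separate, relaxed molecules of the two sides. At B3LYP-D3(BJ)/def2-SVP, in electronic energy, the D3(BJ) dispersion term lowers the barrier, counted from the separated molecules, by 9.2 kcal/mol.

Next the dispersion term returns and the basis set changes. The step now has a 4.6 kcal/mol barrier at B3LYP-D3(BJ)/def2-TZVP//B3LYP-D3(BJ)/def2-SVP in the gas phase, in electronic energy, above the separated molecules. Beside it stands a reaction energy of -41.6 kcal/mol at B3LYP-D3(BJ)/def2-TZVP//B3LYP-D3(BJ)/def2-SVP in the gas phase, in electronic energy, between the separate, relaxed molecules of the two sides. In electronic energy in the gas phase, the change from B3LYP-D3(BJ)/def2-SVP to B3LYP-D3(BJ)/def2-TZVP//B3LYP-D3(BJ)/def2-SVP raises the barrier, counted from the separated molecules, by 2.6 kcal/mol.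

Two levels remain, both with another functional, each with its own basis set. The first of them yields a 7.9 kcal/mol barrier at M06-2X/6-311+G(d,p)//B3LYP-D3(BJ)/def2-SVP in the gas phase, in electronic energy, above the separated molecules. For the whole step it has a reaction energy of -48.2 kcal/mol at M06-2X/6-311+G(d,p)//B3LYP-D3(BJ)/def2-SVP in the gas phase, in electronic energy, between the separate, relaxed molecules of the two sides. In electronic energy in the gas phase, the change from B3LYP-D3(BJ)/def2-SVP to M06-2X/6-311+G(d,p)//B3LYP-D3(BJ)/def2-SVP raises the barrier, counted from the separated molecules, by 5.9 kcal/mol. The second of them yields a 9.0 kcal/mol barrier at M06-2X/def2-TZVP//B3LYP-D3(BJ)/def2-SVP in the gas phase, in electronic energy, above the separated molecules. For the whole step it has a reaction energy of -46.1 kcal/mol at M06-2X/def2-TZVP//B3LYP-D3(BJ)/def2-SVP in the gas phase, in electronic energy, between the separate, relaxed molecules of the two sides. In electronic energy in the gas phase, the change from B3LYP-D3(BJ)/def2-SVP to M06-2X/def2-TZVP//B3LYP-D3(BJ)/def2-SVP raises the barrier, counted from the separated molecules, by 7.0 kcal/mol.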